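Which bonds change in the reaction `CN(C)C(=O)[C:7]#[C:3][CH2:5][O:4][CH:8]=[CH2:1]>>CN(C)C(=O)[C:7]([CH2:1][CH:8]=[O:4])=[C:3]=[CH2:5]`, and how high is its barrier?

C1-C7 has to form and O4-C5 has to break; these are the two bonds that appear and vanish as drawn. Four further bonds keep their two atoms and change order. C8-O4 rises to a double bond. C5-C3 rises to a double bond. C1-C8 drops to a single bond. C3-C7 drops from a triple bond to a double bond.

Read the reactant along its chain. C7 carries the dimethylamide group and is joined by a triple bond to C3. C3 is joined to the methylene carbon C5, C5 to the ether oxygen O4, and O4 to C8 of a vinyl group whose terminal carbon is C1. The reactant is thus a propargyl vinyl ether, and the two ends of the chain that have to meet are C1 and C7. The reacting atoms C1, C8, O4, C5, C3 and C7 form a ring of six atoms at the transition state.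

The reaction is a Claisen rearrangement of the propargyl type, and three curved arrows describe it. One arrow runs from the double bond between C1 and C8 into the new C1-C7 bond, one from the triple bond between C7 and C3 into the double bond between C3 and C5, and one from the bond between O4 and C5 into the double bond between C8 and O4.

The product holds the same atoms as the reactant, so the reaction is an isomerisation. O4 is now bonded to C8 alone, as the oxygen of an aldehyde, and C8 is attached through C1 to C7. C7 still carries the dimethylamide group and now also bears the methylene carbon C1. C7, C3 and C5 make up an allene, with C3 doubly bonded to both neighbours and C5 a terminal methylene. What remains is the height of the barrier.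

No structure was relaxed in a solvent: each number there rests on single points at the gas-phase geometries and is set against the gas phase; energies are electronic, at B3LYP-D3(BJ)/def2-SVP, the barrier counted from the minimum at the reactant end of the path; 0.5 kcal/mol or less counts as about the same. The calculation finds for this rearrangement a barrier of 27.8 kcal/mol in the gas phase. For acetonitrile, the conductor-like model lowers the barrier by 0.1 kcal/mol; SMD leaves it unchanged to the tenth of a kcal/mol: both count as about the same as in the gas phase. For toluene, the conductor-like model leaves the barrier unchanged to the tenth of a kcal/mol; SMD leaves it unchanged to the tenth of a kcal/mol: both count as about the same as in the gas phase. In the conductor-like model the barrier comes out about the same in acetonitrile and in toluene: 0.1 kcal/mol apart. Charges are IAO charges. The labelled atoms are C1, C8, O4, C5, C3 and C7 of the chain as drawn: C1-C7 forms, O4-C5 breaks, C8-O4 and C5-C3 rise to double bonds, C1-C8 drops to a single bond, and C3-C7 drops from a triple bond to a double bond. At the transition state the labelled atoms bear 0.16 e more charge, signs aside, than at the reactant end of the path. Take 100 steps computed alike whose labelled atoms bear over 0.10 e more charge, signs aside, at the transition state: acetonitrile in the conductor-like model lowers the barrier in 64 of them, leaves it about the same in 20 and raises it in 16; this step is among the 20 with about the same barrier; in SMD acetonitrile leaves this step's barrier about the same.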